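`C[C:8]#[C:5]C.C[Si](C)(C)C[S:3][OH:4]>>C[Si](C)(C)C[S@:3](/[C:5](C)=[CH:8]/C)=[O:4]`

`C[C:8]#[C:5]C.Fc1ccccc1[S:3][OH:4]>>C/[CH:8]=[C:5](\C)[S@@:3](c1ccccc1F)=[O:4]`

One class holds both reactions shown: taken from left to right as drawn, either one is a syn addition of a sulfenic acid to an alkyne over five centres, giving the vinyl sulfoxide.

The (trimethylsilyl)methyl member and the 2-fluorophenyl member start from the same alkyne, whose triple bond joins C8 and C5, each of these carbons carrying a methyl group. Its partner on the left-hand side is in each case a sulfenic acid, with S3 bonded to O4 and O4 bonded to H4. The right-hand side of each reaction is a single molecule, the vinyl sulfoxide. Two bonds stand there that the left-hand side does not have: C8-H4 and C5-S3. The bond O4-H4 is gone. C8-C5, triple on the left, is drawn double on the right, and the sulfur-oxygen bond, single on the left, is also drawn double on the right. The one group that is changed is the group on S3, an atom whose bonds change, and it stands on that atom on both sides. In the (trimethylsilyl)methyl member a methylene carbon is bonded to S3, with the silicon bonded to that carbon. In the 2-fluorophenyl member a ring carbon is bonded to S3, with the fluorine on the neighbouring ring carbon.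

What is compared throughout is the reaction energy at B3LYP-D3(BJ)/def2-SVP in the gas phase; the same structures, optimised at B3LYP-D3(BJ)/def2-SVP, are used for both kinds of energy, and the harmonic frequencies come from that level; two reaction energies within 1.0 kcal/mol of each other are too close to call; otherwise the more negative one is named as the lower; one definition serves both members: right-hand side less left-hand side, taken between the separate, relaxed molecules of the two sides; a molecule's zero-point-corrected energy takes in, beside the electronic energy, the energy that its harmonic vibrations keep at absolute zero.

In electronic energy the (trimethylsilyl)methyl member shows a reaction energy of -24.9 kcal/mol, the 2-fluorophenyl member one of -22.3 kcal/mol, so that the (trimethylsilyl)methyl member lies 2.6 kcal/mol lower.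

In the zero-point-corrected energy, -22.0 kcal/mol is computed as the reaction energy of the (trimethylsilyl)methyl member, -19.5 kcal/mol as that of the 2-fluorophenyl member; the difference comes to 2.5 kcal/mol, and the lower value belongs to the (trimethylsilyl)methyl member.

The difference, the 2-fluorophenyl member's reaction energy less the (trimethylsilyl)methyl member's, is itself a reaction energy: that of a formal exchange, the 2-fluorophenyl member's reaction run forwards and the (trimethylsilyl)methyl member's run backwards.

The shifts from electronic energy to the zero-point-corrected energy are +2.9 kcal/mol (the (trimethylsilyl)methyl member) and +2.8 kcal/mol (the 2-fluorophenyl member): the difference goes from +2.6 kcal/mol to +2.5 kcal/mol, a change of 0.1 kcal/mol.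

For 279 counted pairs from 200 reactions of the class, a reaction energy shifts by 2.9 kcal/mol in the median, a difference by 0.1 kcal/mol (sizes only); eight in ten differences change by 0.2 kcal/mol at most; ranking is possible in electronic energy for 191 pairs: in the zero-point-corrected energy the ranking comes out the same in 188, opposite in none, too close to call in 3; this pair is one of the pairs counted for the class.

For a pair of the class that was not counted, take the difference in the zero-point-corrected energy to be its value in electronic energy: within 0.2 kcal/mol of that value eight times out of ten; the ranking is kept in 188 of 191 ranked pairs; one reaction energy alone shifts by 2.9 kcal/mol in the median, at least double the 0.1 kcal/mol of a difference; whether the harmonic treatment is right in itself, these counts do not say.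

This pair's own difference changes by 0.1 kcal/mol between the two settings, within the rule's 0.2 kcal/mol; the (trimethylsilyl)methyl member stays the lower member, in electronic energy and in the zero-point-corrected energy.

How often such an estimate holds was counted on some computed cases of the class; for further cases it may hold less often.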